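All the forecaster could see were the two structures, the bonds that change, the level and the medium; it saw no number from the calculation, neither an energy nor a distance. Here is what was on the page: `CC[N:5]=[N+:7]=[N-:3].CO[C:8]1=[CH:1]CCC1=O>>CC[N:5]1[N:7]=[N:3][C@@H:1]2CCC(=O)[C@:8]12OC`. The step drawn here, read from left to right, is a 1,3-dipolar cycloaddition of an azide to an alkene. Partner A is `CC[N:5]=[N+:7]=[N-:3]`, which bears N3, N5 and N7, and partner B is `CO[C:8]1=[CH:1]CCC1=O`, which bears C1 and C8.

Reading the drawing from left to right, partner A is a chain of three nitrogens with an ethyl group on N5, N7 in the middle and N3 at the open end. Partner B is a five-membered carbon ring with a methoxy group on C8, a hydrogen on C1 and a double bond between the two; the ketone carbon is joined directly to C8. Two bonds form, N5-C8 and N3-C1. C8-C1 drops to a single bond, and N5-N7 drops to a single bond. A new ring of five atoms closes through N5, N7, N3, C1 and C8, and it shares the C8-C1 edge with the carbon ring. In the drawn product, N7 and N3 are joined by a double bond. C8 now carries four groups: the methoxy oxygen, N5, C1 and the ketone carbon. C1 carries N3, C8, a ring methylene and its hydrogen.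

The forecaster reasoned from the polarity of the double bond. The forecaster judged C1 to be the electrophilic end of the alkene and mistook N3 for the nucleophilic end of the azide, which is in fact the substituted nitrogen, N5. On that premise it expected N3 to attack C1 readily, so N3-C1 should be the more advanced of the two new bonds. The forecaster thought the methoxy group and the ketone beside C8 would get in the way at that carbon, and it thought the ethyl group on N5 would do the same. N5-C8 was expected to trail and to be clearly the longer bond at the transition state. The forecaster expected both bonds to be still long at that point. The forecaster pictured a central transition state, roughly midway between the reactants and the product. The forecaster assumed a usual height of climb for azides adding to moderately activated alkenes. It expected the substituents on the double bond and the ring to trim that height slightly.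

Now the calculation. The place to begin is the pair of new bonds in the optimised transition state, starting at the carbon that carries the hydrogen. At C1, the structure has an N3-C1 distance of 2.02 Å at the transition state. The forecast of 2.10 Å for N3-C1 is 0.08 Å longer than the calculated value and counts as a hit. At the carbon with the methoxy group, the optimised structure has an N5-C8 distance of 2.20 Å. The forecast of 2.40 Å for N5-C8 is 0.20 Å longer than the calculated value. For scale, the new ring carries an N3-C1 distance of 1.48 Å at the product end of the path and an N5-C8 distance of 1.46 Å.

Next comes the height of the climb to that structure. What follows is electronic energy at ωB97M-V/def2-TZVP on geometries from B3LYP-D3(BJ)/def2-SVP in the gas phase, with each barrier counted from the complex of the two partners, wherever nothing else is named. The calculation puts the climb at a 27.7 kcal/mol barrier in electronic energy above the complex of the two partners at ωB97M-V/def2-TZVP//B3LYP-D3(BJ)/def2-SVP in the gas phase. The blind forecast of 20.0 kcal/mol for the barrier in electronic energy above the complex of the two partners at ωB97M-V/def2-TZVP//B3LYP-D3(BJ)/def2-SVP in the gas phase lies 7.7 kcal/mol under the calculated value. Past the saddle point, the path ends with a reaction energy that comes to -18.6 kcal/mol in electronic energy between the minima at the two ends of the path at ωB97M-V/def2-TZVP//B3LYP-D3(BJ)/def2-SVP in the gas phase.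

A synthetic chemist also likes to look at the frontier orbitals of the two partners. On partner A they are the HOMO of partner A at -7.0 eV at B3LYP-D3(BJ)/def2-SVP and the LUMO of partner A at -0.7 eV at B3LYP-D3(BJ)/def2-SVP. On partner B they are the HOMO of partner B at -6.6 eV at B3LYP-D3(BJ)/def2-SVP and the LUMO of partner B at -1.2 eV at B3LYP-D3(BJ)/def2-SVP. The gap from the HOMO of partner A to the LUMO of partner B at B3LYP-D3(BJ)/def2-SVP, 5.8 eV, and the gap from the HOMO of partner B to the LUMO of partner A at B3LYP-D3(BJ)/def2-SVP, 5.9 eV, are about the same.

What remains is the look of the transition state. By bond order is meant the Wiberg bond order in the IAO basis, by charge the IAO charge, at B3LYP-D3(BJ)/def2-SVP. The new bonds there show N3-C1 with a bond order of 0.45 at the transition state and N5-C8 with a bond order of 0.25. The bonds already present in partner A and partner B show N5-N7 with a bond order of 1.44, C8-C1 with a bond order of 1.35 and N7-N3 with a bond order of 1.98. Along the path the bonds change in one stage, and along the path N3-C1 changes before N5-C8. The pair of new bonds comes with a synchronicity of 0.74 at the transition state. N3-C1 stands at 46% of its change in bond order at the transition state, while N5-C8 stands at 27% of its change in bond order. On average the two forming bonds stand at 36% of their change in bond order. The blind forecast that the transition state would be central does not hold: this is an early transition state.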